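I begin with the bonds that form and break at this cobalt centre. `[CoH:6]<-1(<-[CH:2](=[CH2:3]1)[C@@H]1OC(/C=C/c2ccccc2)=N[C@H]1CO)(<-[P:5](c1ccccc1)(C)C)(<-[C-:1]#[O+])<-[C-]#[O+]>>[Co:6]([C@H:2]([C@H]1[C@H](CO)N=C(O1)/C=C/c1ccccc1)[CH3:3])(<-[C-:1]#[O+])(<-[C-]#[O+])<-[P:5](C)(c1ccccc1)C`. C3-H6 forms, and Co6-H6 and Co6-C3 pass into an agostic contact. The step is a hydride shift from cobalt to the end carbon of a bound alkene. I read the metal next, atom by atom. At the start Co6 bears dimethylphenylphosphine and two carbon monoxide ligands. An arrow shows a ligand atom that lends electrons to the metal, and arrows from neighbouring carbons stand together for one side-on hold. The alkene is C2 and C3. C3 is the end carbon, and C2 holds a ring with oxygen and nitrogen in it. That ring carries a styryl group and a hydroxymethyl group. On Co6, P5 starts beside H6. At the start the alkene lies across the line from Co6 to H6, so its turn is part of the climb. The origin of geometries and energies is a neural network potential named OrbMol v2; OrbMol v2 aims to copy ωB97M-V/def2-TZVPD, and a small network trained at that level on similar steps corrected geometries and energies alike. All three points were computed with paired spins, as a singlet.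

The forecaster saw the structures, the type of step, the method and a remark on the start, and no number. The forecaster read the start as a saturated cobalt centre that would give up a donor position on the way to an unsaturated alkyl, with the loss partly repaid by the new carbon-hydrogen bond and a likely agostic contact. It judged that the alkene had to turn until C2 and C3 lay in the plane of the Co6-H6 bond, at some cost in the electrons passed from metal to alkene. The phosphine seemed a stronger donor than carbon monoxide, which pushed electrons onto the hydride and helped it leave, yet the same ligand gripped the alkene harder and added bulk during the turn. Delivering hydrogen to C3 put cobalt on substituted C2, and the forecaster charged this branched path extra against the linear one, with some help possible from the polar carbon-oxygen bond of the ring. Hydride shifts onto alkenes at first-row metals had modest barriers and early, tight saddle points in its reckoning. It settled on a modest climb, with the Co6-H6 bond only a little stretched and the forming bond from C3 to H6 still long.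

Now I turn to the calculation. The measure is gas-phase electronic energy, from the starting minimum. I get a 13.0 kcal/mol barrier. The barrier belongs to a single starting conformer. For the barrier the forecast came to 11.0 kcal/mol, 2.0 kcal/mol too low. Zero-point energy is not part of the electronic energies, and a hydrogen moves in this step. Forms with the ligands rearranged were not computed. I look at the far end of the step. End minus start is 0.9 kcal/mol, too little to call one the lower.

I follow the hydrogen first. Co6-H6 passes from 1.47 Å through 1.48 Å at the saddle to 1.77 Å. On Co6-H6 in the transition structure the forecaster said 1.52 Å, which is 0.04 Å too long. Now I watch it arrive at the end carbon. C3-H6 passes from 1.66 Å at the saddle point to 1.16 Å after the step. The guess of 1.70 Å for C3-H6 at the saddle point proved 0.04 Å too long. I check the cobalt link to that carbon. Co6-C3 runs from 2.05 Å before the step to 2.08 Å in the transition structure and to 2.22 Å after the step. Then I take the carbon that keeps the metal. Co6-C2 is 2.04 Å in the transition state and 1.96 Å after the step. I read the alkene link itself. C2-C3 is 1.41 Å in the transition state, against 1.40 Å before the step and 1.50 Å after the step. I glance at one carbon monoxide. Before the step Co6-C1 is 1.81 Å, at the saddle point 1.78 Å, after the step 1.77 Å. I turn to the angles. At the transition state the angle C2-Co6-H6 comes to 85°, and the angle Co6-H6-C3 measures 83° in the transition state. One last look at the finished alkyl. At the end H6 and C3 are held by Co6 in an agostic contact that is not drawn. Which carbon ends on cobalt was set by the drawing and not found by the calculation.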